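`c1ccc([N+:8](=[CH2:3])[O-:6])cc1.N#CC[C:4]#[CH:1]>>N#CC[C:4]1=[CH:1][CH2:3][N:8](c2ccccc2)[O:6]1`

`C1CC1[N+:8](=[CH2:3])[O-:6].N#CC[C:4]#[CH:1]>>N#CC[C:4]1=[CH:1][CH2:3][N:8](C2CC2)[O:6]1`

The pair shown is made of two reactions of a single class: from left to right as drawn, a 1,3-dipolar cycloaddition of a nitrone to an alkyne each time.

The single change between the two structures is the group on N8: a phenyl ring in the phenyl member, a cyclopropyl ring in the cyclopropyl member. The left-hand side of each reaction holds two separate molecules. One is the nitrone, in which N8 bears a positive formal charge and has a double bond to the methylene carbon C3 and a single bond to O6, which bears a negative formal charge. The other is the terminal alkyne, whose triple bond joins C1, the carbon with the hydrogen, to C4, the carbon with the cyanomethyl chain. The right-hand side of each reaction holds one molecule with a five-membered ring of C1, C3, C4, N8 and O6 and no formal charges. In both reactions C3-C1 forms and O6-C4 forms. The triple bond and the carbon-nitrogen double bond are gone: C3-N8 drops to a single bond, and C1-C4 is a double bond in the ring. On the left-hand side the changed group is bonded directly to N8, an atom whose bonds change. On the right-hand side it is bonded to the same atom, now a ring atom.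

Which member has the lower, that is the more negative, reaction energy is said only for differences above 1.0 kcal/mol; what is compared throughout is the electronic reaction energy at B3LYP-D3(BJ)/def2-SVP; both reaction energies are defined alike: the difference between the separate, relaxed molecules of the two sides, with the left-hand side subtracted; the four numbers rest on the structures optimised in the gas phase.

The phenyl member's reaction energy in the gas phase amounts to -58.1 kcal/mol, the cyclopropyl member's to -54.0 kcal/mol, so that the phenyl member lies 4.1 kcal/mol lower.

In a conductor-like polarizable continuum model of toluene, -55.2 kcal/mol is computed as the reaction energy of the phenyl member, -51.3 kcal/mol as that of the cyclopropyl member; the phenyl member's reaction energy is the lower of the two, by 3.9 kcal/mol.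

The difference, the cyclopropyl member's reaction energy less the phenyl member's, is itself a reaction energy: that of a formal exchange, the cyclopropyl member's reaction run forwards and the phenyl member's run backwards.

The step from the gas phase to the conductor-like model of toluene changes the reaction energy of the phenyl member by +2.9 kcal/mol and that of the cyclopropyl member by +2.7 kcal/mol; the difference was +4.1 kcal/mol and becomes +3.9 kcal/mol: a change of 0.2 kcal/mol.

From 307 reactions of this class 301 pairs were formed and counted: the median shift of a reaction energy is 2.9 kcal/mol in size, the median change of a difference 0.2 kcal/mol; eight in ten differences change by 0.5 kcal/mol or less; a lower member can be named in the gas phase in 193 pairs: in the conductor-like model of toluene the same member is lower in 183, the other in none, and the call is too close in 10; this pair is part of that count.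

On a further pair from this class, the difference in the gas phase is kept as the estimate in the conductor-like model of toluene, with 0.5 kcal/mol either way covering eight cases out of ten; in 183 of the 193 ranked pairs the lower member stays the same; one reaction energy alone shifts by 2.9 kcal/mol in the median, at least double the 0.2 kcal/mol of a difference; the 0.5 kcal/mol reflects how the differences scatter, not how accurate the continuum model is.

Carried over unchanged, this pair's difference would be off by 0.2 kcal/mol, within the 0.5 kcal/mol allowed; the phenyl member stays the lower member, in the gas phase and in the conductor-like model of toluene.

How often such an estimate holds was counted on some computed cases of the class; for further cases it may hold less often.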